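The nitrone `C1CC1[N+:4](=[CH2:8])[O-:3]` offers three atoms to the reaction. C8 is a methylene end with no substituent, O3 carries the formal negative charge, and N4 between them carries the formal positive charge and the cyclopropyl group. That group stands one bond from C8 and one bond from O3. The alkyne `COC[C:9]#[C:1]C` has a different group on each end of its triple bond C1-C9: a methyl group on C1 and a methoxymethyl group on C9. The ether oxygen of that arm stands one carbon away from C9.

The two ends of the nitrone can add across the triple bond in two ways, and the ways differ in the pairing of the atoms. Path 1 is `C1CC1[N+:4](=[CH2:8])[O-:3].COC[C:9]#[C:1]C>>COC[C:9]1=[C:1](C)[CH2:8][N:4](C2CC2)[O:3]1`, in which C8-C1 and O3-C9 form. Path 2 is `C1CC1[N+:4](=[CH2:8])[O-:3].COC[C:9]#[C:1]C>>COC[C:9]1=[C:1](C)[O:3][N:4](C2CC2)[CH2:8]1`, in which C8-C9 and O3-C1 form. On either path C8-N4 drops to a single bond, and the triple bond C1-C9 becomes a double bond. Each product holds a ring of five atoms, with a nitrogen-oxygen bond and a carbon-carbon double bond in it, and the two products are isomers. The product of path 1 has O3 on the carbon that bears the methoxymethyl arm, and the product of path 2 has O3 on the carbon that bears the methyl group.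

Which alkyne carbon should pair with which end of the nitrone? The forecaster reasoned that the methoxymethyl group would withdraw electrons inductively. It reasoned that this pull would leave C9 slightly poorer in electrons and C1 slightly richer, which is probably mistaken, as such a group usually leaves the far carbon, here C1, the poorer one. The forecaster thought that O3 would be the more nucleophilic end of the nitrone. The forecaster expected that O3 would bond to the supposedly poorer C9 while C8 would pair with the supposedly richer C1. The forecaster expected that path 1 would have the lower barrier. The forecaster judged that the gap should be small because the polarization of the alkyne should be weak.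

What follows is electronic energy at ωB97M-V/def2-TZVP on geometries from B3LYP-D3(BJ)/def2-SVP in the gas phase, with each barrier counted from the separated molecules, wherever nothing else is named. The barriers come first. The blind forecast that path 1 would have the lower barrier does not hold: the barrier in electronic energy above the separated molecules at ωB97M-V/def2-TZVP//B3LYP-D3(BJ)/def2-SVP in the gas phase on path 2, 12.0 kcal/mol, is lower than that on path 1, 14.2 kcal/mol. As for the size of the gap, the blind forecast of 1.5 kcal/mol for the gap by which path 1 would lie below the other, both barriers taken in electronic energy above the separated molecules at ωB97M-V/def2-TZVP//B3LYP-D3(BJ)/def2-SVP in the gas phase, came out 3.7 kcal/mol too large. In the calculation, the barrier in electronic energy above the separated molecules at ωB97M-V/def2-TZVP//B3LYP-D3(BJ)/def2-SVP in the gas phase of path 2 lies 2.2 kcal/mol below that of path 1, and path 2 is favoured over path 1, of the paths computed.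

What do the two saddle points look like? In each of them C8, N4, O3 and the two alkyne carbons form a ring of five atoms. The bond orders are of Wiberg's kind, in the IAO basis and the charges are IAO charges, at B3LYP-D3(BJ)/def2-SVP. The transition state is early in both paths. With the two transition states side by side, the two paths are about the same in the mean share of their change in bond order that the two forming bonds have made, the charge on C8, the charge on O3 and the synchronicity, all at the transition state.

The alkyne carbons remain to be looked at. The carbon bonding to C8 is C1 on path 1 and C9 on path 2, and the carbon bonding to O3 is the other one. Path 1 shows a charge of -0.09 e on C1 at the transition state of path 1 and a charge of -0.02 e on C9. Path 2 shows a charge of -0.13 e on C9 at the transition state of path 2 and a charge of 0.02 e on C1.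

The two isomeric products come next. The reaction energy in electronic energy between the separate, relaxed molecules of the two sides at ωB97M-V/def2-TZVP//B3LYP-D3(BJ)/def2-SVP in the gas phase on path 2, -52.6 kcal/mol, is lower than that on path 1, -50.2 kcal/mol. A second pair of barriers stands beside the first: the barrier in electronic energy above the separated molecules at B3LYP-D3(BJ)/def2-SVP in the gas phase on path 1, 9.3 kcal/mol, is higher than that on path 2, 6.8 kcal/mol.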